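Notes to self on a forecast made blind. What the forecaster could see: the drawn structures, the list of bonds that change, and what was asked. What it could not see: any number from the calculation.

The step is `C[C:9](C)([CH3:8])[CH2:3][CH:2]=O>>C[C:9](C)=[CH2:3].O=[CH:2][CH3:8]`. The reactant `C[C:9](C)([CH3:8])[CH2:3][CH:2]=O` gives two products, `[CH2:3]=[C:9](C)C` and `[CH3:8][CH:2]=O`. Reading the labels: C9 is the quaternary carbon, C8 is one of its methyl groups, C3 is the methylene carbon next to it, and C2 is the aldehyde carbon. C8-C2 forms. C9-C8 breaks. C3-C2 breaks. C9-C3 rises to a double bond. The four reacting atoms C9, C8, C2 and C3 make a ring of four at the saddle point.

Now the forecaster's reasoning, kept short. The forecaster pictured the methyl carbon as having to bridge two carbons with a poorly directed orbital. It reasoned that a ring of four atoms would bring no special stabilisation. The forecaster thought the carbonyl group would help only slightly, since the forming bond should lie roughly in the carbonyl plane and not along its pi system. The forecaster judged that the two methyl groups left on the quaternary carbon would take something off the cost by supporting double-bond and positive character there. With two strong carbon-carbon sigma bonds to break and so little given back, the forecaster expected a very large barrier. On the position, the forecaster argued that two sigma bonds would be traded for one sigma and one pi bond, so the energy change should be near neutral or mildly unfavourable. The forecaster concluded that the transition state should therefore be central. It expected the migrating methyl to bridge almost symmetrically, with the forming and the breaking bond to it stretched to the same length.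

The energies are electronic energies at B3LYP-D3/TZVP in the gas phase, each side as the set optimised it, each molecule on its own: the energies and the saddle point come from the RGD1 data set, which assigned the saddle point to this reaction with a trained classifier and reports no path followed from it at a DFT level. Ours are the bond orders (Wiberg, IAO basis) and the IAO charges, at B3LYP-D3(BJ)/def2-SVP on the set's geometries.

Geometry of the four-membered ring comes next in these notes. The saddle point has lengths of 1.93 Å for C8-C2 and 2.37 Å for C9-C8 and 1.60 Å for C3-C2 at the transition state. On the two bonds to the migrating methyl: C8-C2 at the transition state, 1.93 Å, is shorter than C9-C8, 2.37 Å. In bond orders the calculation gives C8-C2 with a bond order of 0.56 at the transition state, C9-C8 with a bond order of 0.27 and C3-C2 with a bond order of 0.81. The bond that becomes the alkene shows up as C9-C3 with a bond order of 1.11. As shares of the change: C8-C2 stands at 55% of its change in bond order, and C9-C8 stands at 73% of its change in bond order. For the third bond, C3-C2 stands at 20% of its change in bond order. On the two breaking bonds: at the transition state, C3-C2 is less advanced than C9-C8. Averaged, the three forming and breaking bonds have made 49% of their change in bond order on average at the transition state. The charges around the ring are -0.49 e on C8, 0.19 e on C9 and -0.30 e on C3, and the aldehyde carbon carries 0.21 e on C2.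

Energies. The calculation gives a barrier above the reactant that comes to 79.1 kcal/mol. For the two sides it gives a reaction energy of 18.1 kcal/mol. At this level, the calculation puts the separate products further uphill than the near neutral or mildly unfavourable change that was forecast. For the way back it gives a reverse barrier above the separate products that comes to 60.9 kcal/mol.

Verdicts, item by item. On the height: the blind forecast of 76.0 kcal/mol for the barrier was 3.1 kcal/mol too low. On where the saddle point sits: the blind forecast that the transition state would be central holds: this is a central transition state. On the forming bond: the blind forecast of 2.10 Å for C8-C2 at the transition state was 0.17 Å too long. On the breaking bond to the methyl: the forecast of 2.10 Å for C9-C8 was 0.27 Å too short.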